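In `CC(=O)[C:9]1=[N:2][C:6](=O)[O:4]C1>>CC(=O)[C:9]1([N:2]=[C:6]=O)C[O:4]1`, the bond to be made is C9-O4 and the bond to be broken is C6-O4. Steps of two public data sets, computed anew, with the same pattern of forming, breaking and order-changing bonds between the same elements make up its class. The reactant, `CC(=O)[C:9]1=[N:2][C:6](=O)[O:4]C1`, is built on a five-membered ring of C9, N2, C6, O4 and a methylene carbon. Going round the ring, C9 is doubly bonded to N2, N2 is singly bonded to C6, C6 is singly bonded to O4, O4 is bonded to the methylene carbon, and that carbon closes the ring at C9. C9 is an imine carbon, and outside the ring it bears an acetyl group. N2 has its two ring neighbours and carries neither hydrogen nor any other substituent. C6 is a carbonyl carbon standing between N2 and O4, and its carbonyl oxygen lies outside the ring. O4 is the ring oxygen, joined to C6 and to the methylene carbon. The methylene carbon keeps both of its ring bonds in this step, and the acetyl group stays on C9. Breaking C6-O4 opens the five-membered ring, and C9-O4 closes a new one. At the saddle point, the reacting atoms C9, N2, C6 and O4 form a ring of four atoms. In the same step, C9-N2 drops to a single bond and C6-N2 rises to a double bond. The product, `CC(=O)[C:9]1([N:2]=[C:6]=O)C[O:4]1`, holds a new three-membered ring of C9, O4 and the methylene carbon, an epoxide, and C9 now bears an isocyanate group through N2, with C6 as the central carbon of that group. Geometries from B3LYP-D3(BJ)/def2-SVP; on them electronic energies in the gas phase, barriers from the minimum at the reactant end of the path. At M06-2X/def2-TZVP this step's barrier is 70.4 kcal/mol, at ωB97M-V/def2-TZVP 67.0 kcal/mol: a move by -3.4 kcal/mol. In its class, 72 steps computed alike, the same change comes to -3.7 kcal/mol in the median and to between -4.5 kcal/mol and -2.5 kcal/mol in eight of ten: this step lies inside that span. In eight of ten or more of these steps the class's median, added to the barrier at M06-2X/def2-TZVP, gave the barrier at ωB97M-V/def2-TZVP to within 1.2 kcal/mol: on a next step of the class computed alike allow for that much. On this step itself 70.4 kcal/mol with the median added gives 66.7 kcal/mol, 0.3 kcal/mol from the 67.0 kcal/mol at ωB97M-V/def2-TZVP: within that allowance; with nothing added the two barriers lie 3.4 kcal/mol apart; this step is itself among the 72 steps counted.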